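Notes to self on the loss of a hydrogen molecule from `C[CH:7](C)[N:3]1C[CH2:1]1`. Start with what is drawn. N3 is the nitrogen of a three-membered ring, and it carries an isopropyl group. The central carbon of that group is C7, which holds two methyl groups, N3 and the hydrogen H7. C1 is one of the two ring carbons, bonded to N3 and to the other ring carbon, and H1 is one of its hydrogens. With labels the whole step is `C[CH:7](C)[N:3]1C[CH2:1]1>>C[C:7](C)=[N+:3]1C[CH-:1]1.[H][H]`.

Bond list. C7-H7 breaks. C1-H1 breaks. H7-H1 forms, and that pair leaves as `[H][H]`. In the drawn product `C[C:7](C)=[N+:3]1[CH-:1]C1` the C7-N3 bond rises to a double bond, N3 carries a formal positive charge and C1 a formal negative one. C7 and C1 are not bonded to each other, so the two hydrogens have to meet across N3. The reacting atoms C7, H7, H1, C1 and N3 make a ring of five atoms at the transition state.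

What would one guess from the drawing alone? The forecaster reasoned that the nitrogen lone pair and the two methyl groups should make H7 leave C7 like a hydride. It thought that H1 would have to leave C1 as a proton and that this proton would be poorly acidic. The forecaster concluded that the new bond between the two hydrogens should develop while H1 was still held by C1. The forecaster judged that the charged product would lie high in energy, so it expected a transition state close to the products. It expected a very large barrier for a hydrogen elimination of this type. The forecaster pictured one saddle point with no intermediate, so the path should run without a break.

Conventions, so that I do not mix things up afterwards: the level is B3LYP-D3(BJ)/def2-SVP in the gas phase and the energies are given in electronic energy, unless something else is named; a barrier is counted from the minimum at the reactant end of the path. Also, charges are IAO charges and bond orders are Wiberg bond orders in the IAO basis.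

Now walk along the path from the reactant end. Things to watch at each stop: the two bonds from carbon to hydrogen, the gap between H7 and H1, and the energy. Near the start of the stretch the calculation gives the following: 8% into the stretch of the path in which the bonds change, the electronic energy at B3LYP-D3(BJ)/def2-SVP in the gas phase stands at 36.2 kcal/mol above the minimum at the reactant end of the path; H7-H1 is 1.59 Å long (bond order 0.06), C1-H1 is 1.14 Å long (0.89), C7-H7 is 1.46 Å long (0.79).

Next stop is close to the top, same three bonds, same question about the gap between the two hydrogens. There the calculation finds that 51% into that stretch the energy stands at 77.9 kcal/mol; H7-H1 is 0.92 Å long (bond order 0.64), C1-H1 is 1.62 Å long (0.33), C7-H7 is 2.01 Å long (0.22).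

Where is the saddle point itself? By the calculation, the transition state lies at 54% of the stretch of the path in which the bonds change. On its position: the blind forecast that the transition state would be late holds: judged by how far the bond changes have come, the transition state is late.

Do the bonds go one by one? For the two bonds that involve H1, C1-H1 and H7-H1 are about equally far along at the transition state. On the sequence: the blind forecast that H7-H1 would change before C1-H1 along the path stays open: the calculation does not settle it.

On the shape of the profile: the forecast that the path would run in one stage holds: the path has a single stage.

How high is the climb? The calculation gives a 78.0 kcal/mol barrier in electronic energy above the minimum at the reactant end of the path at B3LYP-D3(BJ)/def2-SVP in the gas phase. Single points on the same geometries give an 87.0 kcal/mol barrier in electronic energy above the minimum at the reactant end of the path at ωB97M-V/def2-TZVP//B3LYP-D3(BJ)/def2-SVP in the gas phase. On the height: the blind forecast of 96.0 kcal/mol for the barrier in electronic energy above the minimum at the reactant end of the path at B3LYP-D3(BJ)/def2-SVP in the gas phase came out 18.0 kcal/mol too high.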